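Which groups sit on the reacting atoms of the two partners? The drawing holds the answer: `COC[NH2+:7][BH3-:8].C1C[C:4](=[O:2])C1>>COC[NH:7][BH2:8].C1C[CH:4]([OH:2])C1`

The step drawn here, read from left to right, is a transfer of two hydrogens from an amine borane to a carbonyl group.

What surrounds the nitrogen and the boron? N7 carries a formal positive charge and bears H7, one other hydrogen, a methoxymethyl group and B8. B8 carries a formal negative charge and bears H8 and two other hydrogens.

What surrounds the carbonyl group? The partner is cyclobutanone, a four-membered ring of carbons. C4 is the ring atom double-bonded to O2, and a methylene group stands on each side of it. O2 bears no hydrogen.

Which bonds change? On the amine side, H7-N7 breaks and H7-O2 forms. On the borane side, B8-H8 breaks and H8-C4 forms. C4-O2 drops to a single bond.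

What is new in the products? The ring now carries a hydroxyl group: C4 bears the former H8, and O2 bears the former H7. In the other product, N7 and B8 are neutral as drawn, with one hydrogen on N7 and two on B8.

Measured from the separated molecules, the two barriers share one level, B3LYP-D3(BJ)/def2-SVP in the gas phase, which also gave geometries and harmonic frequencies; in this class two molecules meet at the saddle point. A barrier with zero-point energy is the electronic barrier plus the change in the energy that vibrations retain at absolute zero.

This step has an electronic barrier of 2.9 kcal/mol; with zero-point energy it stands at 2.6 kcal/mol: a correction of -0.3 kcal/mol. Four in five of 45 counted steps of the class show a correction from -1.4 kcal/mol to -0.5 kcal/mol, median -1.1 kcal/mol; this step's correction lies over that range.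

Once 1.1 kcal/mol was taken off, the electronic barrier came within the margin, 0.6 kcal/mol, of the barrier with zero-point energy in at least four of five counted steps; estimate a further step likewise. For this step the median correction gives 1.8 kcal/mol, the computed barrier 2.6 kcal/mol: a gap of 0.8 kcal/mol, outside the margin.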